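The bonds to be made and broken, named by their atom labels, are read from the reaction as drawn: `[BH3-:6][NH3+:1].COC(=O)C[N:7]=[CH2:9]>>[BH2:6][NH2:1].COC(=O)C[NH:7][CH3:9]`. As drawn, from left to right, this step is a transfer of two hydrogens from an amine borane to an imine. On the product side H1-N7 and H6-C9 are new, and H1-N1 and B6-H6 are gone. On the left, the amine borane has B6 joined to N1, with a formal negative charge on B6 and a formal positive charge on N1; each of these two atoms carries three hydrogens, among them H6 on B6 and H1 on N1. The imine has a methylene end, C9, doubly bonded to N7, and N7 carries a methylene carbon bearing the methyl ester group. C9-N7 drops to a single bond. On the right, the boron-nitrogen molecule has two hydrogens on B6 and two on N1, both atoms drawn without formal charge. The amino ester has N7 bonded to the former H1, to C9 and to the ester-bearing methylene carbon, and C9 is a methyl group holding the former H6. Both levels are run on one set of geometries, from B3LYP-D3(BJ)/def2-SVP; all energies are electronic energies in the gas phase; by reaction energy is meant the difference between the separate, relaxed molecules of the two sides. From M06-2X/def2-TZVP to ωB97M-V/def2-TZVP this step's reaction energy goes from -36.3 kcal/mol to -34.8 kcal/mol; that is a shift of +1.5 kcal/mol. Within the class, over 127 counted steps, the shift has its median at +1.2 kcal/mol; +0.8 kcal/mol to +1.6 kcal/mol holds eight of ten; this step is among those counted and lies inside that span. With a further step of this class in hand, the class's rule gives its reaction energy at ωB97M-V/def2-TZVP as the one at M06-2X/def2-TZVP plus 1.2 kcal/mol, with a margin of 0.4 kcal/mol, as far as that span reaches from the median; the margin is on the shift between the two levels alone, not on how accurate either level is. Applied to this step, the rule turns -36.3 kcal/mol into -35.1 kcal/mol (plus 1.2 kcal/mol); the value computed at ωB97M-V/def2-TZVP is -34.8 kcal/mol; the difference, 0.3 kcal/mol, is inside the margin.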